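`C/[N+:3]([O-:9])=[CH:1]/c1cccc(Cl)c1.C[C:7]1=[CH:5]C1`

Notes to self, one saddle point at several levels. The ring to draw is the one the reacting atoms form at the saddle point, five atoms: C1, N3, O9, C7 and C5. The step as drawn: `C/[N+:3]([O-:9])=[CH:1]/c1cccc(Cl)c1.C[C:7]1=[CH:5]C1>>C[N:3]1[O:9][C@@:7]2(C)C[C@H:5]2[C@@H:1]1c1cccc(Cl)c1`.

On the left, N3 carries a methyl group and O9, and it is double-bonded to C1, which carries the chlorophenyl group. The partner is a three-membered carbon ring with its double bond between C5 and C7, and C7 carries a methyl group. Reading across, two bonds form, C1-C5 and O9-C7. C1-N3 drops to a single bond. C5-C7 drops to a single bond as well. The product has a five-membered ring fused to the three-membered ring. The step drawn here, read from left to right, is a 1,3-dipolar cycloaddition of a nitrone to an alkene. The ring that holds the reacting double bond sits under the dipole's middle atom, and the group on that ring's reacting carbon points away from that atom.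

The saddle point and the minima on both sides were optimised at B3LYP-D3(BJ)/def2-SVP. Every other level below is a single point on those structures. What do I want to pin down? How high is the barrier, how much energy does the step give off, and how far apart do the numbers sit from one level to the next?

Unless something else is named, an energy here is an electronic energy at B3LYP-D3(BJ)/def2-SVP in the gas phase and a barrier is counted from the separated molecules. Start with the level of the optimisation. The calculation puts the climb at a 4.9 kcal/mol barrier in electronic energy above the separated molecules at B3LYP-D3(BJ)/def2-SVP in the gas phase. The step ends with a -48.4 kcal/mol reaction energy in electronic energy between the separate, relaxed molecules of the two sides at B3LYP-D3(BJ)/def2-SVP in the gas phase.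

Now the same functional with a second basis set. Here the step needs a 9.8 kcal/mol barrier in electronic energy above the separated molecules at B3LYP-D3(BJ)/def2-TZVP//B3LYP-D3(BJ)/def2-SVP in the gas phase. It closes with a -41.8 kcal/mol reaction energy in electronic energy between the separate, relaxed molecules of the two sides at B3LYP-D3(BJ)/def2-TZVP//B3LYP-D3(BJ)/def2-SVP in the gas phase. Set against B3LYP-D3(BJ)/def2-SVP, B3LYP-D3(BJ)/def2-TZVP//B3LYP-D3(BJ)/def2-SVP raises the barrier, counted from the separated molecules, by 4.9 kcal/mol; both barriers are in electronic energy in the gas phase.

Next, a different functional on that same basis set. The climb comes out as an 8.3 kcal/mol barrier in electronic energy above the separated molecules at PBE0-D3(BJ)/def2-TZVP//B3LYP-D3(BJ)/def2-SVP in the gas phase. On the product side stands a -50.9 kcal/mol reaction energy in electronic energy between the separate, relaxed molecules of the two sides at PBE0-D3(BJ)/def2-TZVP//B3LYP-D3(BJ)/def2-SVP in the gas phase. Set against B3LYP-D3(BJ)/def2-SVP, PBE0-D3(BJ)/def2-TZVP//B3LYP-D3(BJ)/def2-SVP raises the barrier, counted from the separated molecules, by 3.4 kcal/mol; both barriers are in electronic energy in the gas phase.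

The third functional comes with two basis sets, taken one at a time. The first of them has an 8.7 kcal/mol barrier in electronic energy above the separated molecules at M06-2X/6-311+G(d,p)//B3LYP-D3(BJ)/def2-SVP in the gas phase. Its step ends with a -53.8 kcal/mol reaction energy in electronic energy between the separate, relaxed molecules of the two sides at M06-2X/6-311+G(d,p)//B3LYP-D3(BJ)/def2-SVP in the gas phase. Set against B3LYP-D3(BJ)/def2-SVP, M06-2X/6-311+G(d,p)//B3LYP-D3(BJ)/def2-SVP raises the barrier, counted from the separated molecules, by 3.8 kcal/mol; both barriers are in electronic energy in the gas phase.

The second of the pair has a 10.8 kcal/mol barrier in electronic energy above the separated molecules at M06-2X/def2-TZVP//B3LYP-D3(BJ)/def2-SVP in the gas phase. The step then closes with a -51.0 kcal/mol reaction energy in electronic energy between the separate, relaxed molecules of the two sides at M06-2X/def2-TZVP//B3LYP-D3(BJ)/def2-SVP in the gas phase. Set against B3LYP-D3(BJ)/def2-SVP, M06-2X/def2-TZVP//B3LYP-D3(BJ)/def2-SVP raises the barrier, counted from the separated molecules, by 5.9 kcal/mol; both barriers are in electronic energy in the gas phase.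

Last, a fourth functional, on the basis set of the optimisation. The climb comes out as a 7.0 kcal/mol barrier in electronic energy above the separated molecules at ωB97X-D/def2-SVP//B3LYP-D3(BJ)/def2-SVP in the gas phase. The product side stands at a -56.8 kcal/mol reaction energy in electronic energy between the separate, relaxed molecules of the two sides at ωB97X-D/def2-SVP//B3LYP-D3(BJ)/def2-SVP in the gas phase. Set against B3LYP-D3(BJ)/def2-SVP, ωB97X-D/def2-SVP//B3LYP-D3(BJ)/def2-SVP raises the barrier, counted from the separated molecules, by 2.1 kcal/mol; both barriers are in electronic energy in the gas phase.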